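A: What did the forecaster have to go on? Only the drawn structures, the list of changing bonds, the level and the medium; no number of the calculation. The reactant is `[H]/N=C(/C)[CH:9]=[C:6]=[C:7](C)[O:3]C` and the product is `[H]/N=C(/C)[CH:9]([C:6]#[C:7]C)[O:3]C`.

B: Read the change off the drawings for me.

A: In the reactant the methoxy oxygen O3 is bonded to C7, which also bears a methyl group. In the product O3 is bonded to C9, the carbon next to the imine carbon. C9-O3 forms and C7-O3 breaks. C9-C6 drops to a single bond, and C7-C6 rises to a triple bond. The reacting atoms O3, C7, C6 and C9 make a ring of four atoms at the transition state.

B: How did the forecaster reason toward a barrier?

A: The forecaster pictured the oxygen bridging the three-carbon unit with both of its partial bonds stretched at once. It reasoned that the oxygen lone pairs would give only limited help in keeping such a bridge intact. The forecaster thought the developing fragments would look like a methoxide-like oxygen beside a cation-like carbon skeleton. It reasoned that the imine group next to C9 could spread some positive character, and that the methyl group on C7 could add a small stabilisation. The forecaster concluded that the barrier should nonetheless lie above that of an ordinary pericyclic step.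

B: And the geometry?

A: The forecaster judged the two sides to be close in energy. It reasoned that the bridge should therefore be roughly symmetric, with the forming bond expected to be slightly longer than the breaking one. The forecaster concluded that the transition state should be central.

B: Now the calculation. What does the saddle point look like?

A: The calculation gives lengths of 2.17 Å for C9-O3 and 2.10 Å for C7-O3 at the transition state. For what comes next, the bond orders are of Wiberg's kind, in the IAO basis and the charges are IAO charges, at B3LYP-D3(BJ)/def2-SVP on the data set's geometries. The calculation gives C9-O3 with a bond order of 0.37 at the transition state and C7-O3 with a bond order of 0.36.

B: And the carbon frame?

A: There the calculation gives C9-C6 with a bond order of 1.43 and C7-C6 with a bond order of 2.30. On the averaged progress: on average the two forming and breaking bonds stand at 52% of their change in bond order.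

B: Is the oxygen charged in that picture?

A: The calculation puts -0.53 e on O3, beside 0.01 e on C9 and 0.16 e on C7.

B: Before any energy, state the convention.

A: It is this: unless something else is named, an energy here is an electronic energy at B3LYP-D3/TZVP in the gas phase, and a barrier is counted from the reactant as the data set optimised it on its own. The saddle point and the energies, at B3LYP-D3/TZVP, come from the RGD1 data set, which assigned the saddle point to this reaction with a trained classifier and reports no path followed from it at a DFT level; ours, on the data set's geometries, are the bond orders and charges, at B3LYP-D3(BJ)/def2-SVP.

B: How high is the barrier?

A: The calculation gives a barrier in electronic energy at B3LYP-D3/TZVP in the gas phase (above the reactant as the data set optimised it on its own) that comes to 66.3 kcal/mol.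

B: And the two sides against each other?

A: The calculation gives a reaction energy in electronic energy at B3LYP-D3/TZVP in the gas phase (between the molecules of the two sides, each as the data set optimised it on its own) that comes to 3.2 kcal/mol. For the back reaction it gives a reverse barrier of 63.1 kcal/mol in electronic energy at B3LYP-D3/TZVP in the gas phase (above the product as the data set optimised it on its own).

B: Then the verdicts, item by item. The barrier?

A: On the barrier: the blind forecast of 42.0 kcal/mol for the barrier in electronic energy at B3LYP-D3/TZVP in the gas phase (above the reactant as the data set optimised it on its own) came out 24.3 kcal/mol too low.

B: The position of the transition state?

A: On the position: the blind forecast that the transition state would be central holds: the saddle point is central.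

B: The forming bond?

A: On C9-O3: the blind forecast of 2.12 Å for C9-O3 at the transition state came out 0.05 Å too short, which counts as a hit.

B: The breaking bond?

A: On C7-O3: the forecast of 2.05 Å for C7-O3 came out 0.05 Å too short, which counts as a hit.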